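`O=[N+]([O-])[C:9]1=[CH:1][C@@H:8]2O[C@H:4]1[CH:7]=[CH:2]2`

Notes to self, retro step on the nitro bicycle. Start with what sits where. The nitro group stands on C9, drawn with a formal plus on nitrogen and a formal minus on one oxygen. C9 carries no hydrogen. It is double-bonded to C1 and single-bonded to the bridgehead C4. C1 carries one hydrogen and is bonded to the other bridgehead, C8. The ring oxygen bridges C8 and C4, so each bridgehead bears that oxygen and one hydrogen. The remaining link between the bridgeheads is the pair C7 and C2: C7 is on C4, C2 is on C8, a double bond joins them, and each has one hydrogen. So C4 is the bridgehead next to the carbon with the nitro group, and C8 is the one next to C1. The carbon skeleton is a six-membered ring, and the oxygen bridge divides it into two five-membered rings.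

Written out, the step is `O=[N+]([O-])[C:9]1=[CH:1][C@@H:8]2O[C@H:4]1[CH:7]=[CH:2]2>>O=[N+]([O-])[c:9]1[cH:1][cH:8]o[cH:4]1.[CH:2]#[CH:7]`.

The step drawn here, read from left to right, is a retro-Diels-Alder loss of an alkyne from a 7-oxanorbornadiene to a furan.

Now set the two sides against each other. C8-C2 and C4-C7 break, and the pair C2 and C7 leaves as the alkyne. C7-C2 is drawn double on the left and triple on the right. C8-C1 and C9-C4 are drawn single on the left and as ring bonds of the furan on the right, and C1-C9 is drawn double on the left and as a ring bond of the furan on the right. The oxygen stays on C8 and C4, and the nitro group stays on C9. No atom pair that is unbonded on the left is bonded on the right.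

That leaves these open points. Where along the path does the transition state lie, and how high is it? How many stages does the path have? Do the two breaking bonds change together or one after the other?

Now the path, from the reactant end onward. Unless something else is named, an energy here is an electronic energy at B3LYP-D3(BJ)/def2-SVP in the gas phase, and a barrier is counted from the minimum at the reactant end of the path. By bond order is meant the Wiberg bond order in the IAO basis, by charge the IAO charge. The things to watch are the lengths of C8-C2 and C4-C7, the bond order of each, and the height of the path.

4% into the stretch of the path in which the bonds change, the electronic energy at B3LYP-D3(BJ)/def2-SVP in the gas phase stands at 7.3 kcal/mol above the minimum at the reactant end of the path; C8-C2 is 1.75 Å long (bond order 0.87), C4-C7 is 1.59 Å long (0.93).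

Next look at the top of the path. The transition state lies at 53% of the stretch of the path in which the bonds change. The climb to it comes out as a barrier in electronic energy above the minimum at the reactant end of the path at B3LYP-D3(BJ)/def2-SVP in the gas phase that comes to 35.5 kcal/mol. Beside it stands a barrier in electronic energy above the minimum at the reactant end of the path at ωB97M-V/def2-TZVP//B3LYP-D3(BJ)/def2-SVP in the gas phase that comes to 40.8 kcal/mol. Judged by how far the bond changes have come, the transition state is central.

On the number of stages, the path has a single stage.

Then the question about the two breaking bonds. C8-C2 is half changed at 41% of the stretch of the path in which the bonds change, and C4-C7 is half changed at 51% of that stretch.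

Now look at the same two distances and bond orders once more, at the final point to note down here, between the bridgeheads C8 and C4 and the departing pair C2 and C7.

98% into the stretch of the path in which the bonds change, the electronic energy at B3LYP-D3(BJ)/def2-SVP in the gas phase stands at 20.0 kcal/mol above the minimum at the reactant end of the path; C8-C2 is 2.69 Å long (bond order 0.05), C4-C7 is 2.54 Å long (0.06).

The point at 98% of that stretch is not the path's end: its energy stands 11.1 kcal/mol above the minimum at the product end of the path. The step as a whole carries an 8.9 kcal/mol reaction energy in electronic energy between the minima at the two ends of the path at B3LYP-D3(BJ)/def2-SVP in the gas phase.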